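The ring in which the bonds change at the saddle point of `c1cncc([C@H:9]([CH:4]=[CH2:1])[O:3][C:7]#[N:5])c1>>c1cncc(/[CH:9]=[CH:4]\[CH2:1][N:5]=[C:7]=[O:3])c1` holds six atoms: C1, C4, C9, O3, C7 and N5. In the reactant these six atoms form an open chain. C1 is the methylene end of a vinyl group and C4 is its inner carbon. C9 bears the vinyl group, the nitrogen heterocycle, one hydrogen and O3. O3 carries the cyano group, whose carbon is C7 and whose terminal nitrogen is N5. C1 and N5, the two ends of the chain, share no bond, and joining them closes the ring. O3-C9 is the central bond of the chain. The step therefore makes one bond and breaks one: N5-C1 forms and O3-C9 breaks. Valence settles the other four bonds. C1 gains a bond to N5, so C4-C1 drops to a single bond. C9 gives up O3, so C9-C4 rises to a double bond. O3 keeps its bond to C7 alone, so C7-O3 rises to a double bond. N5 now bears C1, so the triple bond N5-C7 becomes a double bond. In curved arrows, three electron pairs shift round the ring of the saddle point. No hydrogen moves, and the nitrogen heterocycle appears unchanged on both sides. The allyl unit has passed from oxygen to nitrogen, and a cyanate has become an isocyanate. Its point of attachment has changed from the branched end, C9, to the methylene end, C1. C9 is a stereocentre in the reactant and an alkene carbon in the product, where the drawn double bond holds the nitrogen heterocycle and C1 cis to each other. How high is the saddle point between these two structures?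

Each number in a solvent rests on single points at the gas-phase geometries, in electronic energy at B3LYP-D3(BJ)/def2-SVP, and is set against the gas phase; the barrier is counted from the minimum at the reactant end of the path; up to 0.5 kcal/mol counts as about the same. For this shift of the allyl unit from O3 to N5, the calculation finds a barrier of 12.3 kcal/mol in the gas phase. In acetonitrile the conductor-like model lowers the barrier by 2.2 kcal/mol and SMD lowers it by 2.8 kcal/mol. In toluene the conductor-like model lowers the barrier by 1.1 kcal/mol and SMD lowers it by 1.7 kcal/mol. Acetonitrile leaves the barrier 1.1 kcal/mol below where toluene leaves it, both in the conductor-like model. Charges are IAO charges. The labelled atoms are C1, C4 and C9 of the allyl unit with O3, C7 and N5 of the cyanate group; at them N5-C1 forms, O3-C9 breaks, C7-O3 and C9-C4 rise to double bonds, N5-C7 passes from a triple to a double bond, and C4-C1 drops to a single bond. Signs aside, the labelled atoms bear 0.11 e more charge at the transition state than at the reactant end of the path. Take 100 steps computed alike whose labelled atoms bear over 0.10 e more charge, signs aside, at the transition state: acetonitrile in the conductor-like model lowers the barrier in 64 of them, leaves it about the same in 20 and raises it in 16; this step is among the 64 with the lower barrier; in SMD acetonitrile lowers this step's barrier.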